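Start with what sits at the reacting atoms in `Br[C:1]#[N+:5][O-:7].CC[C:4](C(C)(C)C)=[S:2]>>CC[C@@:4]1(C(C)(C)C)[O:7][N:5]=[C:1](Br)[S:2]1`: C1 of `[O-:7][N+:5]#[C:1]Br` carries a bromine, and C4 of `CC[C:4](=[S:2])C(C)(C)C` carries an ethyl group and a tert-butyl group. The step drawn here, read from left to right, is a 1,3-dipolar cycloaddition of a nitrile oxide to a thiocarbonyl group. In the nitrile oxide, C1 is triple-bonded to N5, N5 carries a formal plus charge and O7 carries a formal minus charge. The thiocarbonyl partner reacts through its double bond between C4 and S2. The right-hand side holds one molecule, `CC[C@@:4]1(C(C)(C)C)[O:7][N:5]=[C:1](Br)[S:2]1`, built on a ring of five atoms, with C4, O7, N5, C1 and S2 in that order around it. Two bonds form: C1-S2 and O7-C4. They join the two ends of the nitrile oxide, C1 and O7, to the two atoms of the thiocarbonyl group. S2-C4 drops to a single bond. C1-N5 is drawn as a double bond in the product, and N5 and O7 no longer carry formal charges. In the product C4 is a stereocentre, drawn as one of its two mirror forms. In this class two molecules become one; a reaction energy here is the product side's energy less the reactant side's, taken between the separate, relaxed molecules of the two sides; a single level serves throughout, B3LYP-D3(BJ)/def2-SVP in the gas phase, for geometries and harmonic frequencies too. For this step the calculation gives a reaction energy of -48.2 kcal/mol in electronic energy and of -45.6 kcal/mol with zero-point energy: its correction is +2.6 kcal/mol. The correction is a change in zero-point energy, the energy that every vibration keeps even at absolute zero: two molecules end as one, so free motion has turned into further vibrations, and the product side holds more zero-point energy. Across all classes, over 22,029 computed steps in which two molecules become one (none larger than 28 non-hydrogen atoms), the middle one of the corrections is +4.5 kcal/mol; four in five stay between +3.4 kcal/mol and +5.6 kcal/mol; a step of an unknown class can go by this: add 4.5 kcal/mol to its electronic reaction energy, give or take 1.1 kcal/mol. That count is mostly of cycloadditions, though, and a whole class of any kind can lie outside its margin. Counting this class alone, 71 steps give a median correction of +3.1 kcal/mol, four in five between +2.5 kcal/mol and +4.1 kcal/mol; the step told here stands inside that range. With the class known, add 3.1 kcal/mol to a further step's electronic reaction energy to get the one with zero-point energy, with a margin of 1.0 kcal/mol, as far as that range reaches from the median; it is the correction's spread that the margin measures: how accurate the reaction energy is at this level is another matter. The coarser rule, worked on this step, gives -43.7 kcal/mol where the calculation has -45.6 kcal/mol: 1.9 kcal/mol apart, outside the coarser rule's margin of 1.1 kcal/mol. By the class's rule the estimate is -48.2 kcal/mol plus 3.1 kcal/mol, or -45.1 kcal/mol: a gap of 0.5 kcal/mol to the computed -45.6 kcal/mol, inside that rule's margin of 1.0 kcal/mol; of the two the class's rule lands nearer.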